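Begin with me at the reactant end of the path, before any bond has started to change. You have one molecule on the left and one on the right, and the labels let you follow each reacting carbon across the arrow: `CC(C)C[C@H:6]1[CH:1]=[CH:4][CH2:7]1>>CC(C)C/[CH:6]=[CH:1]/[CH:4]=[CH2:7]`. The step drawn here, read from left to right, is an electrocyclic ring opening of a cyclobutene.

What do you have on the left? A ring of four carbon atoms, with one double bond in it and one side chain on it. Walk round the ring and you pass C6, C1, C4 and C7, and C7 is bonded back to C6. C1 and C4 are the two alkene carbons, joined by the double bond, and each carries one hydrogen. C7 is a methylene carbon with two hydrogens, and it stands next to C4. C6 stands next to C1, and it is the one substituted ring carbon. What sits on it? One hydrogen and an isobutyl group, attached through that group's methylene carbon. Next along the chain comes the branch point, the carbon bearing two methyl groups. C6 is bonded to four different partners, namely hydrogen, the isobutyl group, C1 and C7, and the drawing gives it a definite configuration.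

Which bonds change? Take the ring bond opposite the double bond, C6-C7. That bond breaks, and the ring opens. Then C6-C1 rises to a double bond, C4-C7 rises to a double bond, and C1-C4 drops to a single bond. So one bond breaks in this step, and the other three change their order. Nothing is added and nothing is lost, which makes the product an isomer of the reactant.

And what do you have on the right? An open chain with C6, C1, C4 and C7 in a row, a conjugated diene whose two double bonds are linked through C1-C4. C7 is now a terminal methylene carbon. C6 keeps its hydrogen and its isobutyl group, and its stereocentre is gone. The drawing makes the double bond C6-C1 trans, with the isobutyl group on C6 across from C4 on C1. The isobutyl group stays as drawn from end to end, and its branch point stands two bonds away from C6.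

Counted from the minimum at the reactant end of the path, the energies are electronic, at B3LYP-D3(BJ)/def2-SVP in the gas phase; how far a bond has come is measured by the share made of its change in Wiberg bond order from end to end of the path. The barrier comes to 32.2 kcal/mol, the reaction energy to -11.4 kcal/mol. The saddle point in numbers: C6-C7 2.14 Å (bond order 0.61). At the saddle point the breaking bond has come 41% of its way; its class, 210 steps computed alike, has a median of 45%, with eight of ten from 41% to 49%: this step lies at the lower edge of that span. These steps split at their median reaction energy, -9.5 kcal/mol: the more downhill half has its saddle points at a median of 46%, the other half at 43%: in this class the two halves do not part clearly; this step is of the more downhill half. Over 87 classes computed alike the classes' saddle points lie at a median of 27% in the most downhill third of the classes, by their median reaction energies (-107.9 kcal/mol to -31.5 kcal/mol), of 39% in the middle third and of 51% in the third at the uphill end (-9.5 kcal/mol to +39.7 kcal/mol); this step's class, at -9.5 kcal/mol, stands in the last third; for related steps textbooks know this direction, the more downhill the earlier the saddle point, as the Hammond postulate.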